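The forecaster could see the drawn structures, the bonds that change, the level and the medium, and it could see no number from the calculation. The step on the page is `O=[C:7]1[CH:2]=[CH:6][C@@:5]1(F)c1cccnc1>>O=[C:7]=[CH:2]/[CH:6]=[C:5](/F)c1cccnc1`. The step drawn here, read from left to right, is an electrocyclic ring opening of a cyclobutenone to a vinylketene. The reactant has a four-membered ring with a carbonyl group in it. The carbonyl carbon is C7, joined to C2 and C5, and C5 carries the fluorine and the pyridine ring. Reading left to right, C7-C5 breaks, C7-C2 rises to a double bond, C6-C5 gains double-bond character and C2-C6 drops to a single bond.

From these drawings the forecaster reasoned that the two groups on C5 would turn the same way as the ring opens. It reasoned that the fluorine would end up outward and the pyridine ring inward. The forecaster thought fluorine should prefer the outward turn because its lone pairs could interact with the breaking bond. It also expected that turn to keep the fluorine away from the carbonyl oxygen. The forecaster judged this the electronically preferred path. The barrier should then sit below that of the parent ring, which the forecaster thought was already moderated by the carbonyl. The pyridine ring going inward was thought to cost something and to take back part of that gain. The forecaster concluded that these effects would leave a net barrier, and it guessed a figure for it.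

For the transition state the forecaster expected a central position between reactant and product. C7-C5 should be stretched well beyond a single bond there, and it guessed a length for that bond. C2-C6 should be partly lengthened and C6-C5 partly shortened, with the new pi system only partly formed.

Now the calculation takes over. Before any energy, the ground rules: the level is ωB97M-V/def2-TZVP//B3LYP-D3(BJ)/def2-SVP in the gas phase and the energies are given in electronic energy, unless something else is named; a barrier is counted from the reactant at its lowest located minimum. How high is the climb? With the saddle point and the minima on both sides kept as optimised at B3LYP-D3(BJ)/def2-SVP, the barrier in electronic energy above the reactant at its lowest located minimum in the gas phase comes to 21.9 kcal/mol at B3LYP-D3(BJ)/def2-SVP, 22.8 kcal/mol at B3LYP/6-31G(d), 22.2 kcal/mol at B3LYP-D3(BJ)/6-31G(d), 26.5 kcal/mol at ωB97X-D/def2-TZVP and 26.7 kcal/mol at ωB97M-V/def2-TZVP. The blind forecast of 25.0 kcal/mol for the barrier in electronic energy above the reactant at its lowest located minimum at ωB97M-V/def2-TZVP//B3LYP-D3(BJ)/def2-SVP in the gas phase came out 1.7 kcal/mol too low, which counts as a hit. The first continuum check says that going from the gas phase to the SMD (solvation model based on density) continuum model of acetonitrile at B3LYP-D3(BJ)/def2-SVP, in electronic energy, raises the barrier, counted from the reactant at its lowest located minimum, by 1.6 kcal/mol. The second says that going from the gas phase to the SMD (solvation model based on density) continuum model of toluene at B3LYP-D3(BJ)/def2-SVP, in electronic energy, raises the barrier, counted from the reactant at its lowest located minimum, by 1.1 kcal/mol. Across the whole step, the calculation arrives at a reaction energy in electronic energy between the separate, relaxed molecules of the two sides at ωB97M-V/def2-TZVP//B3LYP-D3(BJ)/def2-SVP in the gas phase that comes to -4.5 kcal/mol.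

The saddle point itself carries a single imaginary frequency of 571i cm-1, and the path has a single stage. Now the bond that breaks. The path opens with C7-C5 at 1.59 Å at the reactant end of the path, and the optimised saddle point has C7-C5 at 2.12 Å at the transition state. The forecast of 2.10 Å for C7-C5 came out 0.02 Å too short, which counts as a hit.

For what comes next, bond orders are Wiberg bond orders in the IAO basis and charges are IAO charges, at B3LYP-D3(BJ)/def2-SVP. On the carbonyl side the calculation has C7 with a charge of 0.36 e at the reactant end of the path and C7 with a charge of 0.39 e at the transition state. On the other side of the breaking bond stand C5 with a charge of 0.25 e at the reactant end of the path and C5 with a charge of 0.21 e at the transition state. The breaking bond itself shows a C7-C5 bond order of 0.37, and C7-C5 stands at 60% of its change in bond order. Around the rest of the opening ring the saddle point has a C7-C2 bond order of 1.30, a C6-C5 bond order of 1.26 and a C2-C6 bond order of 1.47. The blind forecast that the transition state would be central does not hold: the saddle point is late.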